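Which bonds change in `C[C:6]#[N+:9][N-:5][C:3](C(F)(F)F)=[O:8]>>C[c:6]1[n:9][n:5][c:3](C(F)(F)F)[o:8]1`, and how high is the barrier of this ring closure?

One bond has to be made, C6-O8, and no bond has to be broken outright. Three bonds change their order as drawn: N5-C3 rises to a double bond, C3-O8 drops to a single bond, and C6-N9 drops from a triple to a double bond.

Read the reactant from one end to the other. Its backbone runs C6, N9, N5, C3, O8 as an open chain. C6 bears the methyl group and is triply bonded to N9, which carries a formal plus charge. N9 is singly bonded to N5, which carries a formal minus charge. N5 is singly bonded to C3, and C3 bears the trifluoromethyl group and is doubly bonded to O8. The two ends of this chain are C6 and O8, so joining them closes a ring. The product as drawn has a five-membered ring of two carbons, two nitrogens and one oxygen, with the methyl and trifluoromethyl groups as its two substituents, and it carries no formal charge.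

Curved arrows on the drawn reactant cover every change. A lone pair on O8 goes into the new bond to C6. One pair of the triple bond at C6 goes onto N9, which removes the plus charge. The lone pair on N5 goes into N5-C3, which removes the minus charge. The double-bond pair of C3-O8 goes onto O8. No hydrogen shifts, and both groups stay on their carbons. A single molecule reacts with itself, so no partner has to arrive. What remains is the height of the barrier for this one closure.

Energies are electronic, at B3LYP-D3(BJ)/def2-SVP; the barrier is counted from the minimum at the reactant end of the path; each number in a solvent rests on single points at the gas-phase geometries and is set against the gas phase; 0.5 kcal/mol or less counts as about the same. In the calculation, this ring closure has a barrier of 7.9 kcal/mol in the gas phase. In acetonitrile the conductor-like model raises the barrier by 1.7 kcal/mol and SMD raises it by 1.8 kcal/mol. In toluene the conductor-like model raises the barrier by 0.9 kcal/mol and SMD raises it by 1.6 kcal/mol. Acetonitrile leaves the barrier 0.8 kcal/mol above where toluene leaves it, both in the conductor-like model. By charge is meant the IAO charge. The labelled atoms are C6, the carbon bearing the methyl group, N9 and N5, the two nitrogens, C3, the carbon bearing the trifluoromethyl group, and O8, the oxygen; at them C6-O8 forms, N5-C3 rises to a double bond, C6-N9 drops to a double bond and C3-O8 drops to a single bond. Signs aside, the labelled atoms bear about as much charge at the transition state as at the reactant end of the path. Take 100 steps computed alike whose labelled atoms bear about as much charge, signs aside, at the transition state: acetonitrile in the conductor-like model lowers the barrier in 46 of them, leaves it about the same in 36 and raises it in 18; this step is among the 18 with the higher barrier; in SMD acetonitrile raises this step's barrier.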